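Let us start with what hangs on the reacting atoms in `c1ccc([N-:3][N+:4]#[CH:7])cc1.C[Se][CH:6]=[CH2:1]>>C[Se][C@H:6]1[CH:7]=[N:4][N:3](c2ccccc2)[CH2:1]1`. On the left molecule, N3 bears the phenyl group and the formal negative charge. Its neighbour N4 bears the formal positive charge, and C7, at the end of the chain, carries one hydrogen and a triple bond to N4. On the other molecule, C6 bears a selenium atom with a methyl group on it, while C1 is a bare methylene end. The step drawn here, read from left to right, is a 1,3-dipolar cycloaddition of a nitrile imine to an alkene. Partner A is `[CH:7]#[N+:4][N-:3]c1ccccc1`, which bears N3, N4 and C7, and partner B is `[CH2:1]=[CH:6][Se]C`, which bears C1 and C6.

We draw the changes on the board. Two bonds form: C7-C6 and N3-C1. C6-C1 drops to a single bond, and C7-N4 stands as a double bond in the product. The product is a five-membered ring with the phenyl group on one nitrogen and the selenium group on a ring carbon.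

What should we make of this before any calculation? The forecaster expected the pairing of C7 with the substituted carbon C6 to be the less favourable orbital match. That match should push the barrier up, and the bare carbon end of the dipole should still keep the step reactive. The carbon end was thought to be both the more nucleophilic and the more electrophilic end of the dipole. The forecaster concluded that C7-C6 would be the more developed bond at the transition state, with N3-C1 noticeably longer.

Now we go to the saddle point. The optimised structure has C7-C6 at 2.26 Å and N3-C1 at 2.46 Å at the transition state. The forecast of 2.25 Å for C7-C6 turned out 0.01 Å too short, which counts as a hit. The forecast of 2.45 Å for N3-C1 turned out 0.01 Å too short, which counts as a hit.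

We need a yardstick next: charges are IAO charges and bond orders are Wiberg bond orders in the IAO basis, at B3LYP-D3(BJ)/def2-SVP. How far has each new bond come? C7-C6 has covered 27% of the way to its product bond order at the transition state, and N3-C1 has covered 20% of the way to its product bond order. Among the old bonds, the saddle point has a bond order of 2.15 for C7-N4 and a bond order of 1.67 for C6-C1. The blind forecast that C7-C6 would be further along than N3-C1 at the transition state has the numbers leaning in its favour: they put C7-C6 ahead, though not by enough on every measure for a firm call. Where does that put us on the path? On average the two forming bonds stand at 23% of their change in bond order at the transition state, and this is an early transition state. Along the path the bonds change in one stage, with a synchronicity of 0.87 at the transition state.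

Does either partner carry net charge at the saddle point? We find a net charge of 0.00 e on partner A at the transition state and a net charge of 0.00 e on partner B at the transition state.

How high is the climb? Unless something else is named, barriers are counted from the separated molecules and given in electronic energy, in the gas phase, at ωB97M-V/def2-TZVP//B3LYP-D3(BJ)/def2-SVP. The calculation arrives at a barrier of 7.8 kcal/mol above the separated molecules, in electronic energy at ωB97M-V/def2-TZVP//B3LYP-D3(BJ)/def2-SVP in the gas phase. The blind forecast of 10.0 kcal/mol for the barrier in electronic energy above the separated molecules at ωB97M-V/def2-TZVP//B3LYP-D3(BJ)/def2-SVP in the gas phase turned out 2.2 kcal/mol too high.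

What does it cost to bend each partner into its saddle-point shape, and what comes back? The 12.0 kcal/mol of electronic energy to distort partner A, the 4.0 kcal/mol of electronic energy to distort partner B and the electronic interaction energy of -11.9 kcal/mol between them add up to the barrier of 4.1 kcal/mol in electronic energy above the separated molecules at B3LYP-D3(BJ)/def2-SVP in the gas phase.

Where does the step end? The ring closes with a -69.9 kcal/mol reaction energy between the separate, relaxed molecules of the two sides, in electronic energy at ωB97M-V/def2-TZVP//B3LYP-D3(BJ)/def2-SVP in the gas phase.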